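Student: If I quote a barrier for this rearrangement, how much does the number depend on the level it was obtained at?

Let us begin with the molecule, `[H]/N=[CH:2]/[C:5](=[C:7](\N)NN)[NH2:3]`. C5 carries the amino group N3 and the imine carbon C2, and it is drawn with a double bond to C7. C7 in turn bears an amino group and a hydrazino group. C2 is a carbon with one hydrogen, doubly bonded to an imine nitrogen.

Now read the product, `[H]/N=[CH:2]/[C:7](N)(NN)[C-:5]=[NH2+:3]`. The imine carbon has changed its neighbour: C5-C2 breaks and C7-C2 forms. C7 ends with four single bonds, to C2, to C5 and to its two nitrogen groups. C7-C5 drops to a single bond, while C5-N3 rises to a double bond. C5 is left with only two neighbours and a formal negative charge, and N3 takes a formal positive charge. At the saddle point the reacting atoms C2, C5 and C7 form a ring of three atoms, the imine carbon passing from one end of the old double bond to the other.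

The saddle point and the minima on both sides were optimised at B3LYP-D3(BJ)/def2-SVP, and two further levels were then applied as single points on those geometries. How high is the barrier? Which way does it move at each of the other levels, and by how much?

To fix the convention, what follows is electronic energy at B3LYP-D3(BJ)/def2-SVP in the gas phase wherever nothing else is named, with each barrier counted from the minimum at the reactant end of the path.

The shifts come before the barriers themselves. Going from B3LYP-D3(BJ)/def2-SVP to M06-2X/def2-TZVP//B3LYP-D3(BJ)/def2-SVP, in electronic energy in the gas phase, lowers the barrier, counted from the minimum at the reactant end of the path, by 2.4 kcal/mol. Next, going from B3LYP-D3(BJ)/def2-SVP to ωB97M-V/def2-TZVP//B3LYP-D3(BJ)/def2-SVP, in electronic energy in the gas phase, lowers the barrier, counted from the minimum at the reactant end of the path, by 3.4 kcal/mol.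

For the barriers in the same order of levels, the calculation gives the following: on the geometries optimised at B3LYP-D3(BJ)/def2-SVP, the saddle point's and those of the minima on both sides, the barrier in electronic energy above the minimum at the reactant end of the path in the gas phase comes to 65.1 kcal/mol at B3LYP-D3(BJ)/def2-SVP, 62.7 kcal/mol at M06-2X/def2-TZVP and 61.7 kcal/mol at ωB97M-V/def2-TZVP.

That leaves the energy of the charge-separated product relative to the starting molecule. The calculation gives a reaction energy of 49.0 kcal/mol in electronic energy between the minima at the two ends of the path at B3LYP-D3(BJ)/def2-SVP in the gas phase. The next level gives a reaction energy of 43.2 kcal/mol in electronic energy between the minima at the two ends of the path at M06-2X/def2-TZVP//B3LYP-D3(BJ)/def2-SVP in the gas phase. The third gives a reaction energy of 40.6 kcal/mol in electronic energy between the minima at the two ends of the path at ωB97M-V/def2-TZVP//B3LYP-D3(BJ)/def2-SVP in the gas phase.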